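Every bond stays in place on both sides of the step you asked about, the turn of this amide, and the furan ring, the fused bicyclic ring and its phenyl group all come through it intact. Here is the molecule: `c1ccccc1-n1c(c2c(cccc2)[c:6]([NH:5][C:4]([c:3]2[o:9]cc[cH:8]2)=[O:2])[n:7]1)=O`. The moving part is C4-N5, the bond joining the carbonyl carbon to the amide nitrogen. The step is a rotation about the bond from carbon to nitrogen of an N-aryl amide. Atom N5 carries H5 and C6, while C4 carries O2 and, through C3, the furan ring. The side of O2 is held by C6 in the starting form and by H5 in the final form. The geometries and energies were computed with OrbMol v2, a neural network potential.

A forecaster studied the drawing and read the starting form as the usual secondary amide, with C6 syn to O2 and H5 anti to it. The forecaster reasoned that the bicyclic ring could lie almost in the amide plane, its peri hydrogen near O2, while H5 sat near the furan oxygen O9, and these contacts made the starting form a well-stabilised minimum. Turning about C4-N5 would break the overlap between the nitrogen lone pair and the carbonyl, but the forecaster judged that loss smaller than in an alkyl amide, since the electron-poor diazine ring already drew on that lone pair and the furan donated into the carbonyl. At the top of the barrier the axis was expected to lose its partial double bond character and stretch, with N5 pyramidalised. In the final form H5 would lie on the O2 side, pressing the bicyclic ring against the furan and forcing that ring to twist out of plane. The forecaster therefore reckoned the final form clearly uphill, with conjugation and the H5 to O9 contact both lost.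

Gas-phase electronic energy is meant, counted from the starting minimum. The computation returns a 14.5 kcal/mol barrier. A single starting conformer stands behind the barrier. The guess of 16.0 kcal/mol for the barrier ended up 1.5 kcal/mol too high. The end lies 3.1 kcal/mol above the start. For the end minus the start the forecast came to 6.0 kcal/mol, 2.9 kcal/mol too high. The profile also holds a barrier of 11.4 kcal/mol for the way back. The potential was trained to match ωB97M-V/def2-TZVPD.

Now follow the atoms around the axis. At the top of the barrier C4-N5 comes to 1.45 Å; it is 1.37 Å in the starting form and 1.39 Å in the final form. The guess for the axis at the saddle point, 1.44 Å, ended up 0.01 Å too short. At the top of the barrier the angle sum at N5 comes to about 345°; it is 355° in the starting form and 353° in the final form. At the top of the barrier the dihedral angle O2-C4-N5-H5 comes to 79°; it is about -165° in the starting form and about 5° in the final form. The torsion angle O2-C4-N5-C6 reads -58° at the top of the barrier, against about -10° in the starting form and about -150° in the final form. At the top of the barrier both groups on N5 lean toward O2, one on each face of the carbonyl plane. C4-C3 is 1.46 Å at the top of the barrier, against 1.47 Å in the starting form and 1.47 Å in the final form.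

Further out, the neighbours take part. H5···O9 measures 3.2 Å at the top of the barrier, against 2.3 Å in the starting form and 3.8 Å in the final form. N5-C6 turns as well on the way. The departure from flat about N5-C6 goes from about 60° in the starting form to about 25° at the top of the barrier and to about 30° in the final form. The guess that the bicyclic ring starts almost in the amide plane did not hold: it is more twisted in the starting form than in the final form. The tilt about C4-C3, counted from flat, is about 0° in the starting form, about 0° at the top of the barrier and about 20° in the final form. Only one of the two paths over the top was calculated.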